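`N#C[C:9]#[N+:8][O-:5].O=C[C:3](F)=[CH2:2]`

Two new bonds have to be made here, C9-C3 and O5-C2, and no bond has to break outright: `N#C[C:9]#[N+:8][O-:5].O=C[C:3](F)=[CH2:2]>>N#C[C:9]1=[N:8][O:5][CH2:2][C@:3]1(F)C=O`. As drawn, from left to right, this step is a 1,3-dipolar cycloaddition of a nitrile oxide to an alkene.

What does each molecule bring to these bonds? In the nitrile oxide `N#C[C:9]#[N+:8][O-:5]`, C9 is triple-bonded to N8, which carries the formal positive charge. N8 is bonded to O5, which carries the formal negative charge. Beyond these atoms, C9 bears a cyano group as its one substituent. The alkene `O=C[C:3](F)=[CH2:2]` has its double bond between C3 and C2. C2 is a methylene end with two hydrogens. C3 bears a fluorine atom and a formyl group, and it carries no hydrogen.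

Which end meets which? As drawn, the carbon end of the nitrile oxide, C9, joins C3, the carbon with the fluorine atom and the formyl group. The oxygen end, O5, joins the methylene end, C2.

What becomes of the multiple bonds? C3-C2 drops to a single bond. C9-N8, a triple bond in the nitrile oxide, stands as a double bond in the product. The formal charges on N8 and O5 are gone.

What is new in the product `N#C[C:9]1=[N:8][O:5][CH2:2][C@:3]1(F)C=O`? It has a five-membered ring. C9 now bears the cyano group beside its ring bonds, and C3 is a stereocentre with four different neighbours, drawn as one configuration.

What shape does the transition state have? There the formyl group's C=O is s-cis to the reacting C3-C2 double bond, and the reacting atoms form a ring of five atoms.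

The geometries come from B3LYP-D3(BJ)/def2-SVP; the barriers, electronic energies in the gas phase, count from the separated molecules. This step's barrier is 19.4 kcal/mol at B3LYP/def2-SVP and 13.3 kcal/mol at B3LYP-D3(BJ)/def2-SVP: it moves by -6.1 kcal/mol. For that change the class's median is -7.7 kcal/mol over 1,453 steps computed alike; eight of ten lie between -9.1 kcal/mol and -6.3 kcal/mol; this step lies over the upper end of that span. Add the class's median to a barrier at B3LYP/def2-SVP: in eight of ten or more of these steps the sum lay within 1.4 kcal/mol of the barrier at B3LYP-D3(BJ)/def2-SVP; on a next step of the class allow for as much. Tried on this step: 11.7 kcal/mol expected, 13.3 kcal/mol found at B3LYP-D3(BJ)/def2-SVP: off by 1.6 kcal/mol, outside the allowance.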